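What could the forecaster see, and what not? It had the structures, the bonds that change, the level and the medium; of the calculation's numbers it had none. The step as drawn is `COC(=O)[c:1]1c(=O)o[cH:4][cH:2][cH:5]1.CC(=O)O[CH:3]=[CH2:8]>>COC(=O)[C@@:1]12C(=O)O[C@@H:4]([CH:2]=[CH:5]1)[C@H:3](OC(C)=O)[CH2:8]2`. The step drawn here, read from left to right, is a Diels-Alder reaction of a 2-pyrone with an alkene. Partner A is `COC(=O)[c:1]1[cH:5][cH:2][cH:4]oc1=O`, which bears C1, C2, C4 and C5, and partner B is `[CH2:8]=[CH:3]OC(C)=O`, which bears C3 and C8.

What can be read off the drawing? Partner A is a six-membered ring holding one ring oxygen, next to which stands a carbonyl carbon. C1 lies beside that carbonyl carbon and carries the methyl ester group, while C4 is bonded to the ring oxygen. Partner B carries its acetoxy group on C3, and C8 is its methylene end. Two bonds form, C1-C8 and C4-C3. C8-C3, C1-C5 and C2-C4 drop to single bonds, and C5-C2 rises to a double bond.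

Everything else had to be inferred. The forecaster mistook C1 for the most electrophilic end of partner A, when that end is really C4, and reasoned that C8 would be the most nucleophilic end of partner B. On that basis it expected a strong match between C1 and C8 to make C1-C8 clearly the shorter forming bond at the transition state. C4-C3 should be the longer one. The forecaster judged that the advanced C1-C8 bond would place the transition state centrally. For the barrier, it thought that partner A would pay for giving up its stabilised ring, and it thought that the acetoxy oxygen of partner B would ease the climb. It weighed these two effects to arrive at a guess for the height above the complex.

So what has to be known first? The distances at the saddle point come before anything else. The optimised structure has C1-C8 measuring 2.18 Å at the transition state; the forecast of 2.12 Å for C1-C8 came out 0.06 Å too short, which counts as a hit. For the other new bond the calculation finds C4-C3 measuring 2.17 Å, and the forecast of 2.52 Å for C4-C3 came out 0.35 Å too long. Distances at the saddle point need a reference, and the path supplies it, ending with C1-C8 measuring 1.56 Å at the product end of the path and C4-C3 measuring 1.55 Å.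

Can distance alone be trusted as a measure of a bond? A second measure is needed. Charges are IAO charges and bond orders are Wiberg bond orders in the IAO basis, at B3LYP-D3(BJ)/def2-SVP. The saddle point has a bond order of 0.40 for C1-C8 at the transition state and a bond order of 0.40 for C4-C3. What of the bonds already present? Inside partner A the ring shows a bond order of 1.54 for C5-C2, a bond order of 1.28 for C1-C5 and a bond order of 1.32 for C2-C4. Partner B contributes a bond order of 1.42 for C8-C3.

How far along does this put the structure? C1-C8 has covered 42% of the way to its product bond order, and C4-C3 has covered 41% of the way to its product bond order. The two forming bonds have made 42% of their change in bond order on average, and the blind forecast that the transition state would be central holds: the transition state is central. Is there any intermediate to reckon with? Along the path the bonds change in one stage.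

Only now do energies come in. What follows is enthalpy at ωB97M-V/def2-TZVP on geometries from B3LYP-D3(BJ)/def2-SVP in the gas phase wherever nothing else is named, with each barrier counted from the complex of the two partners. What is the balance of the whole step? Here the calculation gives a reaction energy in enthalpy between the minima at the two ends of the path at ωB97M-V/def2-TZVP//B3LYP-D3(BJ)/def2-SVP in the gas phase that comes to -22.6 kcal/mol.

What does reaching the saddle point cost each molecule? The electronic distortion energy of partner B at B3LYP-D3(BJ)/def2-SVP in the gas phase, 13.0 kcal/mol, is smaller than that of partner A, 24.3 kcal/mol. The two partners meet with an electronic interaction energy of -21.5 kcal/mol between the two distorted partners at the transition state at B3LYP-D3(BJ)/def2-SVP in the gas phase. The 24.3 kcal/mol of electronic energy to distort partner A, the 13.0 kcal/mol of electronic energy to distort partner B and the electronic interaction energy of -21.5 kcal/mol between them add up to the barrier of 15.8 kcal/mol in electronic energy above the separated molecules at B3LYP-D3(BJ)/def2-SVP in the gas phase.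

One question remains open, the height from the complex. The calculation arrives at a barrier in enthalpy above the complex of the two partners at ωB97M-V/def2-TZVP//B3LYP-D3(BJ)/def2-SVP in the gas phase that comes to 27.5 kcal/mol, and the blind forecast of 22.0 kcal/mol for the barrier in enthalpy above the complex of the two partners at ωB97M-V/def2-TZVP//B3LYP-D3(BJ)/def2-SVP in the gas phase came out 5.5 kcal/mol too low.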